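`CCc1cccc(-[c:2]2[n:1][s:8][c:6](=O)[o:4]2)c1>>CCc1cccc([C:2]#[N+:1][S-:8])c1.O=[C:6]=[O:4]`

`CC(=O)c1cccc(-[c:2]2[n:1][s:8][c:6](=O)[o:4]2)c1>>CC(=O)c1cccc([C:2]#[N+:1][S-:8])c1.O=[C:6]=[O:4]`

Each of the two reactions drawn here, read from left to right, is a loss of carbon dioxide from a 1,3,4-oxathiazol-2-one to a nitrile sulfide.

The five-membered ring is the same in the ethyl member and the acetyl member, and so is every change drawn in it. Each molecule is a benzene ring carrying this heterocycle on one carbon and a second group on another. Going round the heterocycle, C2 is bonded to N1, N1 to S8, S8 to C6, C6 to O4 and O4 back to C2; C6 also carries an exocyclic carbonyl oxygen, and C2 carries the benzene ring. Two bonds break, C2-O4 and S8-C6, and no bond forms between atoms that were apart. C2-N1 rises to a triple bond and C6-O4 rises to a double bond. The fragment made of C6, O4 and the carbonyl oxygen leaves as carbon dioxide. What remains is the nitrile sulfide, a chain of C2, N1 and S8 with a formal positive charge on N1 and a formal negative charge on S8, still bonded through C2 to the benzene ring. The one group that is changed is the second substituent on the benzene ring: an ethyl group in the ethyl member, an acetyl group in the acetyl member. It stands meta to the ring carbon bonded to C2, so it sits on no atom that gains or loses a bond and next to none. It appears unchanged in the product.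

One set of geometries, from B3LYP-D3(BJ)/def2-SVP, serves both levels; a gap is called only where it is larger than 1.0 kcal/mol; the numbers compared are electronic energies in the gas phase; a barrier means, for both members, the height above the reactant at its lowest located minimum.

The ethyl member comes to a barrier of 40.0 kcal/mol at M06-2X/def2-TZVP, the acetyl member to one of 41.2 kcal/mol; between the two lies a gap of 1.2 kcal/mol, the ethyl member being the lower.

The ethyl member's barrier stands at 41.0 kcal/mol and the acetyl member's at 42.3 kcal/mol at ωB97M-V/def2-TZVP, a gap of 1.3 kcal/mol with the ethyl member as the lower.

Set against M06-2X/def2-TZVP, ωB97M-V/def2-TZVP moves the ethyl member's barrier by +1.0 kcal/mol and the acetyl member's by +1.1 kcal/mol: the gap (the acetyl member's barrier less the ethyl member's) goes from +1.2 kcal/mol to +1.3 kcal/mol and so moves by 0.1 kcal/mol.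

Over 189 counted pairs, made of 157 reactions of this class, by size, the median move is 1.1 kcal/mol for a barrier and 0.1 kcal/mol for a gap, and eight gaps of ten move by 0.3 kcal/mol or less; among the 97 pairs with a called gap at M06-2X/def2-TZVP the order is the same at ωB97M-V/def2-TZVP for 96, the other way round for none and too close to call for 1; the count holds this pair too.

Turning to a further pair of the class, carry the gap over from M06-2X/def2-TZVP to ωB97M-V/def2-TZVP unchanged and allow 0.3 kcal/mol, which covers eight cases of ten; the barriers themselves move at least twice as far: 1.1 kcal/mol in the median against 0.1 kcal/mol; what is counted is how the change of level carries through a pair, not the error of either level.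

Here the gap moves by 0.1 kcal/mol and so lies within the 0.3 kcal/mol that eight of ten keep; the ethyl member has the lower barrier at M06-2X/def2-TZVP and at ωB97M-V/def2-TZVP alike: the order holds.

How often such an estimate holds was counted on some computed cases of the class; for further cases it may hold less often.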